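What sits on the reacting atoms? In the fluoro member the diene `C=C/C=C/F` meets the alkyne `N#CC#CC#N`, drawn with labels as `F/[CH:7]=[CH:2]/[CH:8]=[CH2:1].N#C[C:9]#[C:4]C#N>>N#C[C:9]1=[C:4](C#N)[C@@H:7](F)[CH:2]=[CH:8][CH2:1]1`. The methyl member keeps the same alkyne and puts a methyl group where the fluorine stood: its diene is `[CH2:1]=[CH:8]/[CH:2]=[CH:7]/C`, its product `C[C@H:7]1[CH:2]=[CH:8][CH2:1][C:9](C#N)=[C:4]1C#N`. The varied group stands on C7, an atom that gains a bond. C7-C4 forms at that end of the diene, C1-C9 forms at the other end, and a ring of six atoms closes. C9 and C4 each carry a cyano group. C8-C2 rises to a double bond, C1-C8 and C2-C7 drop to single bonds, and the triple bond C9-C4 ends as a double bond. Can one group on C7 move the barrier, and by how much? The drawings cannot say.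

The forecaster reasoned that the electron-poor alkyne would leave the barrier set by the donor strength of the diene. The forecaster argued that a methyl group should push electron density onto its terminus and strengthen the incipient contact with C4, which is probably mistaken, since such a group tends to push π density toward the far terminus, C1. It reasoned that fluorine should pull density out of the whole diene and that its weak donation would fail to offset that loss. The forecaster concluded that the methyl member would have the lower barrier and that the gap would be clearly resolvable.

What follows is electronic energy at ωB97M-V/def2-TZVP on geometries from B3LYP-D3(BJ)/def2-SVP in the gas phase, with each barrier counted from the separated molecules, wherever nothing else is named. The blind forecast that the methyl member would have the lower barrier holds: the barrier in electronic energy above the separated molecules at ωB97M-V/def2-TZVP//B3LYP-D3(BJ)/def2-SVP in the gas phase for the methyl member, 14.4 kcal/mol, is lower than that for the fluoro member, 16.2 kcal/mol. As to the size of the gap, the blind forecast of 2.5 kcal/mol for the gap by which the methyl member would lie below the other, both barriers taken in electronic energy above the separated molecules at ωB97M-V/def2-TZVP//B3LYP-D3(BJ)/def2-SVP in the gas phase, came out 0.7 kcal/mol too large, which counts as a hit. Put in terms of the one change of group, the barrier in electronic energy above the separated molecules at ωB97M-V/def2-TZVP//B3LYP-D3(BJ)/def2-SVP in the gas phase of the fluoro member lies 1.8 kcal/mol above that of the methyl member.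

What has to be known next is how each transition state is built. By bond order is meant the Wiberg bond order in the IAO basis, at B3LYP-D3(BJ)/def2-SVP. On its place along the path, the transition state is early in both members. The group stands on C7. The bond to ask about is C7-C4, and with it the mean of the two forming bonds. The two members are about the same in the mean share of their change in bond order that the two forming bonds have made and the share of its change in bond order that C7-C4 has made, all at the transition state. What of the other end of the diene, where C1-C9 forms? C1-C9 stands at 30% of its change in bond order at the transition state of the fluoro member, and C1-C9 stands at 35% of its change in bond order at the transition state of the methyl member. Within the methyl member, how do the two new bonds stand against each other? At the transition state of the methyl member, C1-C9 is further along than C7-C4. How evenly do the two bonds change in each member? The synchronicity at the transition state of the fluoro member, 0.84, is larger than that at the transition state of the methyl member, 0.69.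

Where does the step end? The reaction energy in electronic energy between the separate, relaxed molecules of the two sides at ωB97M-V/def2-TZVP//B3LYP-D3(BJ)/def2-SVP in the gas phase for the fluoro member, -68.6 kcal/mol, is higher than that for the methyl member, -70.1 kcal/mol.

One question remains: what do the barriers look like at the level that supplied the geometries? The barrier in electronic energy above the separated molecules at B3LYP-D3(BJ)/def2-SVP in the gas phase for the methyl member, 8.7 kcal/mol, is lower than that for the fluoro member, 11.3 kcal/mol.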